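`C=C/[CH:2]=[CH:6]\[CH:7]=[CH:3]/[CH2:4]c1ccc(C)cc1>>C=C[CH2:2]/[CH:6]=[CH:7]\[CH:3]=[CH:4]\c1ccc(C)cc1`

`C=C/[CH:2]=[CH:6]\[CH:7]=[CH:3]/[CH2:4]C1CCC1>>C=C[CH2:2]/[CH:6]=[CH:7]\[CH:3]=[CH:4]\C1CCC1`

One class holds both reactions shown: taken from left to right as drawn, either one is a [1,5]-sigmatropic hydrogen shift.

In the 4-methylphenyl member and the cyclobutyl member alike, the left-hand side is an open carbon chain: a terminal vinyl group stands on C2, C2 is bonded to C6, C6 to C7, C7 to C3 and C3 to C4. On this side the chain has double bonds between C2 and C6 and between C7 and C3, and C4 is a saturated carbon bearing H4 and the varied group. The right-hand side of each reaction is an isomer of its left-hand side, built on the same chain of carbon atoms. H4-C2 is new there and H4-C4 is gone. C4-C3 and C7-C6 each rise to a double bond, while C3-C7 and C6-C2 each drop to a single bond. One group differs between the members. The 4-methylphenyl member carries a benzene ring with a methyl group opposite its point of attachment. The cyclobutyl member carries a saturated four-membered carbon ring, attached through one ring carbon. On both sides this group sits directly on C4, an atom whose bonds change. C2, the other atom that bears H4, lies four bonds away along the chain.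

A reaction energy is, for both members, the difference between the reactant and the product, each at its lowest located minimum, left-hand side subtracted from right-hand side; two reaction energies within 1.0 kcal/mol of each other are too close to call; otherwise the more negative one is named as the lower; neither kind of energy has structures of its own: structures and harmonic frequencies are those of B3LYP-D3(BJ)/def2-SVP; the four reaction energies are computed at B3LYP-D3(BJ)/def2-SVP for the gas phase; each free energy is that of ideal gases at 1 atm and 298.15 K.

Taken in electronic energy, the reaction energy is 0.6 kcal/mol in the 4-methylphenyl member's case and 4.9 kcal/mol in the cyclobutyl member's, so that the 4-methylphenyl member lies 4.3 kcal/mol lower.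

For the reaction energy in free energy the calculation returns -0.4 kcal/mol for the 4-methylphenyl member and 4.0 kcal/mol for the cyclobutyl member: the 4-methylphenyl member is lower in reaction energy by 4.4 kcal/mol.

The cyclobutyl member's reaction energy less the 4-methylphenyl member's equals the energy of an exchange on paper, in which the cyclobutyl member's reaction runs forwards and the 4-methylphenyl member's backwards.

From electronic energy to free energy, -1.0 kcal/mol is the shift of the 4-methylphenyl member's reaction energy and -0.9 kcal/mol that of the cyclobutyl member's; with its sign, the difference is +4.3 kcal/mol before and +4.4 kcal/mol after the change, 0.1 kcal/mol apart.

Within the class (206 counted pairs from 137 reactions), signs aside, the median is 0.4 kcal/mol for a reaction energy's shift and 0.4 kcal/mol for a difference's change, and 0.8 kcal/mol bounds the change in eight pairs out of ten; a lower member is named in electronic energy in 120 pairs; in free energy that member stays lower in 101, gives way in none, and the call is too close in 19; this pair was itself counted for the class.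

If a further pair from the class is to be judged, carry the difference in electronic energy over unchanged; eight times out of ten the difference in free energy lies within 0.8 kcal/mol of that; the ranking is kept in 101 of 120 ranked pairs; here the difference is no steadier than a single reaction energy, whose median shift is 0.4 kcal/mol against 0.4 kcal/mol; the counts compare one setting with the other and give no verdict on the harmonic treatment.

Carried over unchanged, this pair's difference would be off by 0.1 kcal/mol, within the 0.8 kcal/mol allowed; the ranking is the same both times: the 4-methylphenyl member lies lower in electronic energy and in free energy.

How often such an estimate holds was counted on some computed cases of the class; for further cases it may hold less often.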